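Study notes, nitrile sulfide step. The forecaster saw the structures, the bonds that change, the level, the medium and the question asked, and it saw no number of the calculation. So it had no transition state geometry, no orbital energies and no charges in hand. Plan for these notes: the reasoning from the structures comes to start with, then each item of the calculation in turn.

The reaction as drawn: `c1ccc([C:4]#[N+:2][S-:1])cc1.C/[CH:3]=[CH:9]/C=O>>C[C@H:3]1[C:4](c2ccccc2)=[N:2][S:1][C@@H:9]1C=O`.

The step drawn here, read from left to right, is a 1,3-dipolar cycloaddition of a nitrile sulfide to an alkene.

Partner A is `[S-:1][N+:2]#[C:4]c1ccccc1`, which bears S1, N2 and C4, and partner B is `C/[CH:3]=[CH:9]/C=O`, which bears C3 and C9.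

Reading the drawing: in partner A the chain runs S1, N2, C4, with a triple bond between N2 and C4, a formal plus on N2, a formal minus on S1 and a phenyl ring on C4. Partner B has the double bond C3-C9, with a methyl group on C3 and an aldehyde group on C9. Two bonds form, C4-C3 and S1-C9, so a five-membered ring closes through S1, N2, C4, C3 and C9. C3-C9 drops to a single bond, and the ring keeps a double bond between C4 and N2.

The forecaster reasoned that the aldehyde group would draw electron density out of the double bond of partner B. It reasoned that a nitrile sulfide was a reactive dipole with a small gap to such an alkene. The forecaster thought that this small gap should set the height of the electronic barrier. The forecaster argued that sulfur was large and polarizable, so a partial bond from S1 to C9 should be long by nature. It expected C4-C3 to be the more advanced of the two new bonds. It expected S1-C9 to stay stretched beyond its final length. The forecaster concluded that the transition state would be early, since both new bonds should still be some way from their final lengths and the dipole should still be close to its starting shape.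

Now the calculation, one item at a time. The optimised transition state is the s-cis form: the oxygen of the carbonyl group on C9 lies on the same side of its bond to C9 as the double bond C3-C9. This saddle point carries a single imaginary frequency of 367i cm-1.

Start with the carbon-carbon contact. The optimised structure has C4-C3 measuring 2.15 Å at the transition state. The forecast of 2.20 Å for C4-C3 proved 0.05 Å too long, which counts as a hit.

The sulfur end comes next. Here the same structure has S1-C9 measuring 2.74 Å. The forecast of 2.55 Å for S1-C9 proved 0.19 Å too short.

For scale, the finished ring has C4-C3 measuring 1.53 Å at the product end of the path and S1-C9 measuring 1.87 Å.

How is the motion at the saddle point shared out? C4-C3 makes up 82% of the stretching of the two forming bonds in the imaginary mode, and S1-C9 makes up 18% of the stretching of the two forming bonds in the imaginary mode.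

How far have the bonds come? The bond orders are of Wiberg's kind, in the IAO basis and the charges are IAO charges, at B3LYP-D3(BJ)/def2-SVP. The new bonds carry a bond order of 0.33 for C4-C3 at the transition state and a bond order of 0.22 for S1-C9. The bonds already present in the reactants carry a bond order of 2.12 for C4-N2 and a bond order of 1.51 for C3-C9. C4-C3 stands at 34% of its change in bond order, and S1-C9 stands at 24% of its change in bond order. On average the two forming bonds stand at 29% of their change in bond order. Along the path the bonds change in one stage. The blind forecast that the transition state would be early holds: this is an early transition state.

What happens to charge between the partners? Partner A has given up 0.08 e of charge at the transition state, and partner B has taken up 0.08 e of charge at the transition state.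

The frontier orbitals go in the notes as well. The occupied levels are the HOMO of partner A at -5.7 eV at B3LYP-D3(BJ)/def2-SVP and the HOMO of partner B at -6.9 eV at B3LYP-D3(BJ)/def2-SVP. The empty levels are the LUMO of partner A at -1.9 eV at B3LYP-D3(BJ)/def2-SVP and the LUMO of partner B at -1.8 eV at B3LYP-D3(BJ)/def2-SVP. The gap from the HOMO of partner B to the LUMO of partner A at B3LYP-D3(BJ)/def2-SVP, 5.0 eV, is larger than the gap from the HOMO of partner A to the LUMO of partner B at B3LYP-D3(BJ)/def2-SVP, 4.0 eV.

Energies last. For these, unless something else is named, an energy here is an electronic energy at ωB97M-V/def2-TZVP on geometries from B3LYP-D3(BJ)/def2-SVP in the gas phase and a barrier is counted from the separated molecules.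

Across the whole step the calculation gives a -48.1 kcal/mol reaction energy between the separate, relaxed molecules of the two sides, in electronic energy at ωB97M-V/def2-TZVP//B3LYP-D3(BJ)/def2-SVP in the gas phase.

The climb can be split up by partner. The 17.3 kcal/mol of electronic energy to distort partner A, the 7.8 kcal/mol of electronic energy to distort partner B and the electronic interaction energy of -22.2 kcal/mol between them add up to the barrier of 2.9 kcal/mol in electronic energy above the separated molecules at B3LYP-D3(BJ)/def2-SVP in the gas phase.

The step itself comes out with a barrier that comes to 7.4 kcal/mol above the separated molecules, in electronic energy at ωB97M-V/def2-TZVP//B3LYP-D3(BJ)/def2-SVP in the gas phase. The blind forecast of 11.5 kcal/mol for the barrier in electronic energy above the separated molecules at ωB97M-V/def2-TZVP//B3LYP-D3(BJ)/def2-SVP in the gas phase proved 4.1 kcal/mol too high.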